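`C[Si](C)(C)C[N+:5]([BH3-:4])=[CH2:7]>>C[Si](C)(C)C[N:5]([BH2:4])[CH3:7]`

`COc1ccc([N+:5]([BH3-:4])=[CH2:7])cc1>>COc1ccc([N:5]([BH2:4])[CH3:7])cc1`

The two reactions drawn here belong to one class: read from left to right, each is a hydride shift from boron to carbon in the Lewis adduct of a borane and an imine.

The single change between the two structures is the group on N5. In the (trimethylsilyl)methyl member, N5 carries a methylene carbon, and that carbon is joined to a silicon atom with three methyl groups on it. In the 4-methoxyphenyl member, N5 is bonded directly to a carbon of a benzene ring, and a methoxy group stands para to that bond. The rest of the drawing is common to both starting molecules. N5 is double-bonded to the methylene carbon C7 and single-bonded to the boron atom B4, which holds three hydrogens, H4 among them. As drawn, N5 has a formal plus charge and B4 a formal minus charge. In both reactions the B4-H4 bond breaks and the H4-C7 bond forms. C7-N5 drops to a single bond in the same step. The changed group sits on N5, one bond away from B4 and from C7, the two atoms that trade H4, and its own bond to N5 stays as drawn. Each product is neutral: N5 has three single bonds, to the group, to B4, which keeps two hydrogens, and to C7, now a methyl carbon.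

At 1.0 kcal/mol or less a gap counts as too close to call; one set of geometries, from B3LYP-D3(BJ)/def2-SVP, serves both levels; the two barriers have the same kind of zero: the reactant at its lowest located minimum; every barrier below is an electronic energy in the gas phase.

At B3LYP-D3(BJ)/def2-SVP the calculation gives 31.7 kcal/mol for the (trimethylsilyl)methyl member and 28.0 kcal/mol for the 4-methoxyphenyl member: the 4-methoxyphenyl member has the lower barrier, by 3.7 kcal/mol.

At B3LYP-D3(BJ)/def2-TZVP the barrier is 31.2 kcal/mol for the (trimethylsilyl)methyl member and 28.2 kcal/mol for the 4-methoxyphenyl member; the gap is 3.0 kcal/mol, and the lower barrier is the 4-methoxyphenyl member's.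

The change from B3LYP-D3(BJ)/def2-SVP to B3LYP-D3(BJ)/def2-TZVP moves the (trimethylsilyl)methyl member's barrier by -0.5 kcal/mol and the 4-methoxyphenyl member's by +0.2 kcal/mol; taken as the 4-methoxyphenyl member's barrier less the (trimethylsilyl)methyl member's, the gap is -3.7 kcal/mol at B3LYP-D3(BJ)/def2-SVP and -3.0 kcal/mol at B3LYP-D3(BJ)/def2-TZVP, a move of 0.7 kcal/mol.

Over 115 counted pairs, made of 80 reactions of this class, 0.3 kcal/mol is the median size of a barrier's move and 0.3 kcal/mol that of a gap's; eight of ten gaps move by 0.6 kcal/mol or less; counted over the 75 pairs whose gap is called at B3LYP-D3(BJ)/def2-SVP: the same order at B3LYP-D3(BJ)/def2-TZVP in 72, the other order in none, too close to call in 3; this pair is among those counted.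

As for a further pair of this class, the estimate of the gap at B3LYP-D3(BJ)/def2-TZVP is the gap at B3LYP-D3(BJ)/def2-SVP, to within 0.6 kcal/mol in eight cases of ten; a single barrier moves no further here than a gap: 0.3 kcal/mol in the median against 0.3 kcal/mol; what is counted is what the change of level does to a pair's gap, not the error of either level.

Here the gap moves by 0.7 kcal/mol, which is beyond the allowance of 0.6 kcal/mol; the 4-methoxyphenyl member has the lower barrier at B3LYP-D3(BJ)/def2-SVP and at B3LYP-D3(BJ)/def2-TZVP alike: the order holds.

How often such an estimate holds was counted on some computed cases of the class; for further cases it may hold less often.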